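`CO[C:5]1=[CH:2][CH:4]=[CH:8]C1.N#C[C:1]#[CH:9]`

The drawing puts a methoxy group on C5, at one end of the diene, and a cyano group on C1, at one end of the alkyne; the other alkyne end, C9, carries a hydrogen, and the other diene end, C8, also carries one. The step as drawn is `CO[C:5]1=[CH:2][CH:4]=[CH:8]C1.N#C[C:1]#[CH:9]>>CO[C@@:5]12C[C@@H:8]([CH:4]=[CH:2]1)[C:1](C#N)=[CH:9]2`. The step drawn here, read from left to right, is a Diels-Alder reaction with an alkyne as the dienophile. On the left stand two molecules. The diene `CO[C:5]1=[CH:2][CH:4]=[CH:8]C1` is a methoxycyclopentadiene, a five-membered carbon ring with one methylene carbon and double bonds between C5 and C2 and between C4 and C8. The alkyne `[CH:9]#[C:1]C#N` is cyanoacetylene, with its triple bond between C9 and C1. On the right stands one molecule, `CO[C@:5]12[CH:2]=[CH:4][C@H:8](C1)[C:1](C#N)=[CH:9]2`, a bicyclic diene with a one-carbon methylene bridge. Two bonds are new: C5-C9 forms and C8-C1 forms, closing a six-membered ring of carbons. No bond is gone outright. C5-C2 drops to a single bond, and C4-C8 drops to a single bond. C2-C4 rises to a double bond, and C9-C1 drops to a double bond. C5 and C8 are the two bridgehead carbons of the product, and C5 has no hydrogen there. The carbons carrying the methoxy and cyano groups, C5 and C1, are not bonded to each other in the product. Both reaction energies are taken between the separate, relaxed molecules of the two sides, the reactant side's energy being taken off the product side's; everything here is at B3LYP-D3(BJ)/def2-SVP in the gas phase, the geometries and harmonic frequencies too; throughout this class two molecules become one; each species counts as an ideal gas at 1 atm, 298.15 K. This step has an electronic reaction energy of -33.7 kcal/mol; in free energy it stands at -17.8 kcal/mol: a correction of +15.9 kcal/mol. +13.2 kcal/mol is the entropy term by itself: two freely moving molecules have become one, which trades translation and rotation for vibration; the remaining +2.7 kcal/mol of the correction comes from zero-point energy and thermal enthalpy. Over all 22,021 computed steps in which two molecules become one, whatever their class, none larger than 28 non-hydrogen atoms, the corrections centre on a median of +18.1 kcal/mol, with four in five between +16.1 kcal/mol and +19.7 kcal/mol; where no class is known, add 18.1 kcal/mol to the electronic reaction energy and keep a margin of 2.0 kcal/mol. That margin comes from the classes counted, most of them cycloadditions, and does not hold for every class: many steps that join two molecules add only about 15 kcal/mol. The 121 steps counted for this class have their median correction at +16.6 kcal/mol, and four in five of the corrections lie between +15.6 kcal/mol and +19.0 kcal/mol; the step told here stands inside that range. The class's rule gives a further step's reaction energy in free energy as its electronic reaction energy plus 16.6 kcal/mol, give or take 2.4 kcal/mol, as far as that range reaches from the median; the margins told here describe the correction's spread, not the reaction energy's accuracy. On this step, by the count of molecules alone, -33.7 kcal/mol plus 18.1 kcal/mol gives -15.6 kcal/mol, 2.2 kcal/mol from the computed -17.8 kcal/mol: outside the count's margin of 2.0 kcal/mol. With the class known, -33.7 kcal/mol plus 16.6 kcal/mol comes to -17.1 kcal/mol, which leaves 0.7 kcal/mol to the computed -17.8 kcal/mol, inside the class's margin of 2.4 kcal/mol; of the two the class's rule lands nearer.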